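The first thought on seeing `c1ccc([C@@H:6]([CH3:4])[O:8][CH:7]=[O:5])nc1>>c1ccc([CH:6]=[CH2:4])nc1.[O:8]=[CH:7][OH:5]` would be that the ester group on C6 leaves and takes a hydrogen from the neighbouring methyl group with it.

The step drawn here, read from left to right, is an ester pyrolysis (syn elimination of an acid from a carboxylic or carbonic ester).

What must change can be read off the drawing. C6 carries the methyl carbon C4 and the oxygen O8, and it is joined to the pyridine ring at the carbon next to the ring nitrogen. C7 bears one hydrogen and links O8 to the carbonyl oxygen O5. H4-O5 forms, while H4-C4 and C6-O8 break. C4-C6 rises to a double bond, O8-C7 rises to a double bond, and C7-O5 drops to a single bond. At the transition state the reacting atoms form a ring of six atoms.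

How high should the barrier be? The forecaster reasoned that the pyridyl ring on C6 would help the step. The ring should stabilize a partial positive charge at C6 as C6-O8 lengthens. The forming double bond between C4 and C6 should conjugate with the ring. The forecaster reasoned that both effects would bring the barrier below that of an unsubstituted ethyl formate. The forecaster thought an electron-withdrawing pyridine nitrogen would dampen that help somewhat compared with a phenyl ring. It reasoned that a formate would be a poorer base at O5 than an acetate and would nudge the barrier back up. The forecaster concluded that these effects would balance at one definite figure.

How long should the bonds to H4 be at the transition state? The forecaster reasoned that a C6 beside the ring would give that point more carbocation character. It reasoned that C6-O8 cleavage would run somewhat ahead of the hydrogen transfer. That transfer should lag slightly and keep H4 closer to C4 than to O5. The forecaster inferred one length for H4-C4 and one for H4-O5 from this picture.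

What would the whole transition state look like? The forecaster pictured the heavy-atom bond stretched and the hydrogen near the midpoint of its transfer. The forecaster concluded that this would make the transition state central.

Now the calculation, beginning with the energies. The level is ωB97M-V/def2-TZVP//B3LYP-D3(BJ)/def2-SVP in the gas phase and the energies are given in electronic energy, unless something else is named; a barrier is counted from the reactant at its lowest located minimum. The step as a whole comes with a reaction energy of 18.0 kcal/mol in electronic energy between the separate, relaxed molecules of the two sides at ωB97M-V/def2-TZVP//B3LYP-D3(BJ)/def2-SVP in the gas phase. The climb to the saddle point is the next question. With the saddle point and the minima on both sides kept as optimised at B3LYP-D3(BJ)/def2-SVP, the barrier in electronic energy above the reactant at its lowest located minimum in the gas phase comes to 44.2 kcal/mol at B3LYP-D3(BJ)/def2-SVP, 45.9 kcal/mol at B3LYP-D3(BJ)/6-31G(d), 43.0 kcal/mol at B3LYP-D3(BJ)/def2-TZVP, 47.6 kcal/mol at PBE0-D3(BJ)/def2-SVP and 50.3 kcal/mol at ωB97M-V/def2-TZVP. The blind forecast of 38.0 kcal/mol for the barrier in electronic energy above the reactant at its lowest located minimum at ωB97M-V/def2-TZVP//B3LYP-D3(BJ)/def2-SVP in the gas phase came out 12.3 kcal/mol too low.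

Where does H4 stand at that saddle point? On the carbon side the path opens with H4-C4 at 1.10 Å at the reactant end of the path. Next comes H4-C4 at 1.26 Å at the transition state. The forecast of 1.30 Å for H4-C4 came out 0.04 Å too long, which counts as a hit.

On the oxygen side the path closes with H4-O5 at 0.98 Å at the product end of the path. Set against it is H4-O5 at 1.40 Å at the transition state. The forecast of 1.35 Å for H4-O5 came out 0.05 Å too short, which counts as a hit.

And the carbon-oxygen bond that breaks? The optimised structures give C6-O8 at 1.45 Å at the reactant end of the path. Then comes C6-O8 at 2.15 Å at the transition state.

What do the bonds of the ring look like by their electrons? By bond order is meant the Wiberg bond order in the IAO basis, by charge the IAO charge, at B3LYP-D3(BJ)/def2-SVP. The ring holds H4-O5 with a bond order of 0.30 at the transition state, H4-C4 with a bond order of 0.53 and C6-O8 with a bond order of 0.27. Alongside them stand C4-C6 with a bond order of 1.33, O8-C7 with a bond order of 1.48 and C7-O5 with a bond order of 1.47. The bond order of H4-C4 at the transition state, 0.53, is larger than that of C6-O8, 0.27.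

How far along is the step at the saddle point? For the two bonds to H4, H4-O5 has made 37% of its change in bond order at the transition state, and H4-C4 has made 45% of its change in bond order. For the carbon-oxygen bond, C6-O8 has made 70% of its change in bond order. Compared across the ring, at the transition state, C6-O8 is further along than H4-O5, and C6-O8 is further along than H4-C4 at the transition state. The three forming and breaking bonds have made 51% of their change in bond order on average at the transition state. The blind forecast that the transition state would be central holds: this is a central transition state.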